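Look at the drawing first: `CC(=O)OC[C:8]1=[CH:13][CH2:11][CH2:5][CH:10]=[C:12]1C.Cl[C:4]#[CH:9]>>CC(=O)OC[c:8]1[cH:13][cH:11][cH:5][cH:10][c:12]1C.Cl[CH:4]=[CH2:9]`. The ring of `CC(=O)OC[C:8]1=[CH:13][CH2:11][CH2:5][CH:10]=[C:12]1C` has six members. It carries a side chain with an ester group on C8 and a methyl group on C12. The hydrogens that move sit elsewhere, on C11 and C5, two neighbouring ring carbons that each hold two hydrogens. C11 has C13 beside it and C5 has C10, and each of these is the hydrogen-bearing end of a ring double bond. In the other molecule, `[CH:9]#[C:4]Cl`, C4 carries the chlorine, C9 carries a hydrogen, and a triple bond joins them. H11 leaves C11 and ends on C9; H5 leaves C5 and ends on C4. H11-C11 and C5-H5 break, while H11-C9 and H5-C4 form. C9-C4 ends as a double bond in `C=CCl`, and the ring ends as the benzene ring of `CC(=O)OCc1ccccc1C`.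

The step drawn here, read from left to right, is a transfer of two hydrogens from a cyclohexadiene to an alkyne, drawn as one step.

How high is the saddle point of this step? What becomes of that figure when the kind of energy changes, when the level of theory changes, and when the molecules sit in a solvent?

Unless the sentence names something else, read every energy as electronic energy at ωB97M-V/def2-TZVP on geometries from B3LYP-D3(BJ)/def2-SVP in the gas phase and every barrier as measured from the separated molecules. Start with the bare electronic energy: the step faces a barrier of 32.5 kcal/mol above the separated molecules, in electronic energy at ωB97M-V/def2-TZVP//B3LYP-D3(BJ)/def2-SVP in the gas phase. Zero-point energy comes next, and the step shows a barrier of 29.7 kcal/mol above the separated molecules, in electronic energy with zero-point energy at ωB97M-V/def2-TZVP//B3LYP-D3(BJ)/def2-SVP in the gas phase. Enthalpy gives a barrier of 29.2 kcal/mol above the separated molecules, in enthalpy at ωB97M-V/def2-TZVP//B3LYP-D3(BJ)/def2-SVP in the gas phase. Harmonic free energy gives a barrier of 40.2 kcal/mol above the separated molecules, in free energy (harmonic, 1 atm) at ωB97M-V/def2-TZVP//B3LYP-D3(BJ)/def2-SVP in the gas phase.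

The treatment of low modes after Grimme gives each vibration an entropy between that of a harmonic oscillator and that of a free rotor, closer to the rotor the softer the vibration, and it keeps zero-point energy and enthalpy harmonic. With that treatment the step shows a barrier of 41.1 kcal/mol above the separated molecules, in free energy (low modes after Grimme, 1 atm) at ωB97M-V/def2-TZVP//B3LYP-D3(BJ)/def2-SVP in the gas phase. A change of standard state gives a barrier of 38.3 kcal/mol above the separated molecules, in free energy (harmonic, 1 M) at ωB97M-V/def2-TZVP//B3LYP-D3(BJ)/def2-SVP in the gas phase. With the low modes treated after Grimme as well, the step shows a barrier of 39.2 kcal/mol above the separated molecules, in free energy (low modes after Grimme, 1 M) at ωB97M-V/def2-TZVP//B3LYP-D3(BJ)/def2-SVP in the gas phase.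

The level of theory is the next question. With the saddle point and the minima on both sides kept as optimised at B3LYP-D3(BJ)/def2-SVP, the barrier in electronic energy above the separated molecules in the gas phase comes to 21.7 kcal/mol at B3LYP-D3(BJ)/def2-SVP, 28.6 kcal/mol at B3LYP/6-31G(d), 25.2 kcal/mol at B3LYP-D3(BJ)/def2-TZVP, 30.5 kcal/mol at M06-2X/6-31G(d) and 32.5 kcal/mol at ωB97M-V/def2-TZVP. Each of these can be read against the level that produced the geometries. Set against B3LYP-D3(BJ)/def2-SVP, B3LYP/6-31G(d)//B3LYP-D3(BJ)/def2-SVP raises the barrier, counted from the separated molecules, by 6.9 kcal/mol; both barriers are in electronic energy in the gas phase. In the same way, set against B3LYP-D3(BJ)/def2-SVP, B3LYP-D3(BJ)/def2-TZVP//B3LYP-D3(BJ)/def2-SVP raises the barrier, counted from the separated molecules, by 3.5 kcal/mol; both barriers are in electronic energy in the gas phase. The third comparison runs alike: set against B3LYP-D3(BJ)/def2-SVP, M06-2X/6-31G(d)//B3LYP-D3(BJ)/def2-SVP raises the barrier, counted from the separated molecules, by 8.8 kcal/mol; both barriers are in electronic energy in the gas phase.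

That leaves the medium. For one solvent, at B3LYP-D3(BJ)/def2-SVP, in electronic energy, a conductor-like polarizable continuum model of acetonitrile in place of the gas phase moves the barrier, counted from the separated molecules, by 0.8 kcal/mol: the two values count as about the same. Then, at B3LYP-D3(BJ)/def2-SVP, in electronic energy, the SMD (solvation model based on density) continuum model of acetonitrile in place of the gas phase moves the barrier, counted from the separated molecules, by 0.4 kcal/mol: the two values count as about the same. For the other solvent, at B3LYP-D3(BJ)/def2-SVP, in electronic energy, a conductor-like polarizable continuum model of toluene in place of the gas phase moves the barrier, counted from the separated molecules, by 0.4 kcal/mol: the two values count as about the same. Beside that, at B3LYP-D3(BJ)/def2-SVP, in electronic energy, the SMD (solvation model based on density) continuum model of toluene in place of the gas phase moves the barrier, counted from the separated molecules, by 0.3 kcal/mol: the two values count as about the same.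

Now to where the step leads. The step has a -57.9 kcal/mol reaction energy between the minima at the two ends of the path, in electronic energy at ωB97M-V/def2-TZVP//B3LYP-D3(BJ)/def2-SVP in the gas phase. The path has a -62.4 kcal/mol reaction energy between the minima at the two ends of the path, in electronic energy at B3LYP-D3(BJ)/def2-SVP in the gas phase.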